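`FC(F)[C:4]#[N+:9][S-:6].COC(=O)[C:1](SC)=[CH2:2]>>COC(=O)[C@:1]1(SC)[C:4](C(F)F)=[N:9][S:6][CH2:2]1`

`C[C:4]#[N+:9][S-:6].COC(=O)[C:1](SC)=[CH2:2]>>COC(=O)[C@@:1]1(SC)[C:4](C)=[N:9][S:6][CH2:2]1`

Taken from left to right as drawn, the one reaction is a 1,3-dipolar cycloaddition of a nitrile sulfide to an alkene and so is the other.

The single change between the two reactions is the group on C4: the difluoromethyl member carries a difluoromethyl group on that carbon, the methyl member a methyl group. On the left-hand side of each reaction stand two separate molecules. One is the nitrile sulfide, in which C4 is triple-bonded to N9 and N9 is bonded to S6, with a positive formal charge on N9 and a negative one on S6. The other, the same molecule in both members, is an alkene whose C1 bears an ester group and a methylsulfanyl group and whose C2 is a methylene end. On the right-hand side of each reaction stands one molecule, a five-membered ring of C1, C2, S6, N9 and C4, with no formal charges. It has two bonds that the left-hand side lacks: C4-C1 and S6-C2. The triple bond C4-N9 is a double bond on the right-hand side, and C1-C2 drops to a single bond. On the left-hand side the changed group sits on C4, an atom whose bonds change; on the right-hand side it sits on the same atom, now a ring member.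

The four reaction energies are electronic energies, computed for the gas phase; lower means more negative or less positive, and a lower member is named only where the two differ by more than 1.0 kcal/mol; the four numbers rest on the structures optimised at B3LYP-D3(BJ)/def2-SVP; one definition serves both members: right-hand side less left-hand side, taken between the separate, relaxed molecules of the two sides.

Taken at M06-2X/def2-TZVP, the reaction energy is -49.7 kcal/mol in the difluoromethyl member's case and -42.6 kcal/mol in the methyl member's; the difference comes to 7.1 kcal/mol, and the lower value belongs to the difluoromethyl member.

At ωB97M-V/def2-TZVP the difluoromethyl member shows a reaction energy of -55.5 kcal/mol, the methyl member one of -49.0 kcal/mol, so that the difluoromethyl member lies 6.5 kcal/mol lower.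

The difference, the methyl member's reaction energy less the difluoromethyl member's, is what a formal exchange would cost or give: the methyl member's reaction forwards together with the difluoromethyl member's backwards.

Between M06-2X/def2-TZVP and ωB97M-V/def2-TZVP the shifts in reaction energy are -5.8 kcal/mol for the difluoromethyl member, -6.4 kcal/mol for the methyl member; the difference between the two changes by 0.6 kcal/mol, from +7.1 kcal/mol to +6.5 kcal/mol.

From 621 reactions of this class 1,131 pairs were formed and counted: a reaction energy shifts by 6.0 kcal/mol in the median, a difference by 0.4 kcal/mol (sizes only); eight in ten differences change by 0.8 kcal/mol at most; a lower member is named at M06-2X/def2-TZVP in 890 pairs; at ωB97M-V/def2-TZVP that member stays lower in 823, gives way in none, and the call is too close in 67; this pair was itself counted.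

In the case of one more pair from this class, carry the difference at M06-2X/def2-TZVP over unchanged; eight times out of ten the difference at ωB97M-V/def2-TZVP lies within 0.8 kcal/mol of that; of the 890 ranked pairs the ranking survives in 823; one reaction energy alone shifts by 6.0 kcal/mol in the median, at least double the 0.4 kcal/mol of a difference; the accuracy of either level is not what these counts test.

Held against that rule, this pair's difference changes by 0.6 kcal/mol, within the rule's 0.8 kcal/mol; the ranking is the same both times: the difluoromethyl member lies lower at M06-2X/def2-TZVP and at ωB97M-V/def2-TZVP.

How often such an estimate holds was counted on some computed cases of the class; for further cases it may hold less often.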